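`[BH3-:3][NH3+:6].COc1cccc([C:8](C(F)F)=[O:4])c1>>[BH2:3][NH2:6].COc1cccc([C@H:8](C(F)F)[OH:4])c1`

`[BH3-:3][NH3+:6].FC(F)[C:8](c1ccccc1Cl)=[O:4]>>[BH2:3][NH2:6].FC(F)[C@H:8](c1ccccc1Cl)[OH:4]`

The two reactions shown share their class: either one, taken from left to right as drawn, is a transfer of two hydrogens from an amine borane to a carbonyl group.

Both left-hand sides hold the same amine borane, and both right-hand sides hold the same boron-nitrogen molecule; the difluoromethyl group on C8 stands in both reactions. In the amine borane, B3 is bound to N6, with a negative formal charge on B3, a positive one on N6 and three hydrogens on each of the two atoms. H3 is one of the hydrogens on boron, and H6 is one of those on nitrogen. Beside the amine borane, the left-hand side of the 3-methoxyphenyl member and that of the 2-chlorophenyl member each hold a ketone, with C8 as the carbonyl carbon and O4 as its oxygen.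

Each right-hand side holds two neutral molecules: the boron-nitrogen molecule, with two hydrogens on B3 and two on N6, and a secondary alcohol, with a hydrogen on C8 and a hydrogen on O4. H3-C8 forms and H6-O4 forms. B3-H3 breaks and H6-N6 breaks. C8-O4 drops to a single bond.

The one group changed from member to member is the aryl group, and it sits directly on C8, an atom whose bonds change, on both sides of each reaction. In the 2-chlorophenyl member, the ring carbon bearing chlorine is the neighbour of the ring carbon bound to C8. In the 3-methoxyphenyl member, one ring carbon lies between the ring carbon bearing the methoxy group and the ring carbon bound to C8.

A reaction energy is, for both members, the difference between the separate, relaxed molecules of the two sides, left-hand side subtracted from right-hand side; structures are not part of the comparison: reactants and products are the gas-phase ones in both media; only the medium changes; the reaction energies stay electronic and at B3LYP-D3(BJ)/def2-SVP; which member has the lower, that is the more negative, reaction energy is said only for differences above 1.0 kcal/mol.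

In the gas phase, -22.0 kcal/mol is computed as the reaction energy of the 3-methoxyphenyl member, -27.6 kcal/mol as that of the 2-chlorophenyl member: a difference of 5.6 kcal/mol, and the 2-chlorophenyl member lies lower.

For the reaction energy in a conductor-like polarizable continuum model of toluene the calculation returns -16.5 kcal/mol for the 3-methoxyphenyl member and -21.6 kcal/mol for the 2-chlorophenyl member: the 2-chlorophenyl member is lower in reaction energy by 5.1 kcal/mol.

Subtracting the 3-methoxyphenyl member's reaction energy from the 2-chlorophenyl member's gives the energy of a formal exchange: the 2-chlorophenyl member's reaction forwards, the 3-methoxyphenyl member's backwards.

Putting the conductor-like model of toluene in place of the gas phase shifts the 3-methoxyphenyl member's reaction energy by +5.5 kcal/mol and the 2-chlorophenyl member's by +6.0 kcal/mol: the difference goes from -5.6 kcal/mol to -5.1 kcal/mol, a change of 0.5 kcal/mol.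

From 249 reactions of this class 271 pairs were formed and counted: a reaction energy shifts by 5.8 kcal/mol in the median, a difference by 0.4 kcal/mol (sizes only); eight in ten differences change by 0.7 kcal/mol at most; a lower member is named in the gas phase in 198 pairs; in the conductor-like model of toluene that member stays lower in 190, gives way in none, and the call is too close in 8; that count includes this pair.

Looking ahead to the next pair of this class, the difference in the conductor-like model of toluene can be put equal to the one in the gas phase, a rule that is off by 0.7 kcal/mol or less eight times out of ten; in 190 of the 198 ranked pairs the lower member stays the same; one reaction energy alone shifts by 5.8 kcal/mol in the median, at least double the 0.4 kcal/mol of a difference; the counts compare one setting with the other and give no verdict on the continuum model.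

This pair's own difference changes by 0.5 kcal/mol between the two settings, within the rule's 0.7 kcal/mol; in the gas phase as in the conductor-like model of toluene, the lower reaction energy belongs to the 2-chlorophenyl member.

How often such an estimate holds was counted on some computed cases of the class; for further cases it may hold less often.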